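Look with me at this reaction: `COC(=O)[CH:7]=[N+:6]=[N-:1].C[C:4]1=[C:3](C)C(=O)OC1=O>>COC(=O)[C@H:7]1[N:6]=[N:1][C@@:3]2(C)C(=O)OC(=O)[C@@:4]12C`. The forecaster thought of the diazo compound as a dipole that would reach across the double bond of the anhydride ring. The step drawn here, read from left to right, is a 1,3-dipolar cycloaddition of a diazo compound to an alkene. Partner A is `COC(=O)[CH:7]=[N+:6]=[N-:1]`, which bears N1, N6 and C7, and partner B is `C[C:4]1=[C:3](C)C(=O)OC1=O`, which bears C3 and C4.

What must happen, then? Read it off the drawing. C7 is the carbon of the diazo group and it bears the ester group, while N1 is the far end of that group. C3 and C4 are the two alkene carbons of the ring, and each carries a methyl group and a carbonyl group. Two bonds form, C7-C4 and N1-C3, so a new ring of five atoms closes onto the old one.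

What would you reason from there? The forecaster reasoned that C7 should be the nucleophilic end of the dipole. It reasoned that C3 and C4 should be strongly electron-poor with a carbonyl on each. The forecaster concluded that the forming C7-C4 should be noticeably shorter than N1-C3 at the transition state. And the cost? The forecaster judged this alkene an unfavourable partner with a methyl group on both reacting carbons. Both methyl groups would have to bend out of the ring plane as those carbons pyramidalized. That bending should raise the barrier above that of a simple disubstituted acceptor alkene. The forecaster judged that the electronic pull and the bending should balance, and it guessed one value for the barrier and one length for each forming bond. It expected a transition state central along the path.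

Now to the calculation. What does the computed path look like? The path has a single stage. Go to the saddle point and take the carbon-carbon contact: the optimised structure has C7-C4 measuring 2.12 Å at the transition state. The forecast of 2.20 Å for C7-C4 is 0.08 Å longer than the calculated value and counts as a hit. Now the nitrogen-carbon contact, where the same structure has N1-C3 measuring 2.21 Å. The forecast of 2.62 Å for N1-C3 is 0.41 Å longer than the calculated value. For scale, the finished ring has C7-C4 measuring 1.56 Å at the product end of the path and N1-C3 measuring 1.50 Å.

How far have these bonds come? Bond orders are Wiberg bond orders in the IAO basis and charges are IAO charges, at B3LYP-D3(BJ)/def2-SVP. The saddle point has C7-C4 with a bond order of 0.42 at the transition state and N1-C3 with a bond order of 0.33. Within the two partners the same point has C7-N6 with a bond order of 1.20, N6-N1 with a bond order of 2.29 and C4-C3 with a bond order of 1.35. C7-C4 has made 45% of its change in bond order, and N1-C3 has made 35% of its change in bond order. The two forming bonds have made 40% of their change in bond order on average. Where does that leave the transition state on the path? The blind forecast that the transition state would be central does not hold: this is an early transition state.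

Which way has the charge gone? Partner A has given up 0.14 e of charge at the transition state, and partner B has taken up 0.14 e of charge at the transition state. Beside that stand the frontier orbitals: the gap from the HOMO of partner A to the LUMO of partner B at B3LYP-D3(BJ)/def2-SVP, 4.0 eV, is smaller than the gap from the HOMO of partner B to the LUMO of partner A at B3LYP-D3(BJ)/def2-SVP, 6.0 eV.

Energies come in now. The level is ωB97X-D/def2-TZVP//B3LYP-D3(BJ)/def2-SVP in the gas phase and the energies are given in free energy (harmonic, 1 M), unless something else is named; a barrier is counted from the complex of the two partners. How does the energy of the saddle point divide up? The electronic distortion energy of partner A at B3LYP-D3(BJ)/def2-SVP in the gas phase, 25.9 kcal/mol, is larger than that of partner B, 13.4 kcal/mol. Against that stands an electronic interaction energy of -26.6 kcal/mol between the two distorted partners at the transition state at B3LYP-D3(BJ)/def2-SVP in the gas phase. Over the step as a whole the calculation gives a reaction energy in free energy (harmonic, 1 M) between the minima at the two ends of the path at ωB97X-D/def2-TZVP//B3LYP-D3(BJ)/def2-SVP in the gas phase that comes to -4.3 kcal/mol. And the climb from the complex? With the saddle point and the minima on both sides kept as optimised at B3LYP-D3(BJ)/def2-SVP, the barrier in free energy (harmonic, 1 M) above the complex of the two partners in the gas phase comes to 26.7 kcal/mol at B3LYP-D3(BJ)/def2-SVP, 25.5 kcal/mol at B3LYP-D3(BJ)/6-31G(d), 30.3 kcal/mol at M06-2X/def2-TZVP, 26.5 kcal/mol at PBE0-D3(BJ)/def2-TZVP and 31.4 kcal/mol at ωB97X-D/def2-TZVP. The blind forecast of 27.0 kcal/mol for the barrier in free energy (harmonic, 1 M) above the complex of the two partners at ωB97X-D/def2-TZVP//B3LYP-D3(BJ)/def2-SVP in the gas phase lies 4.4 kcal/mol under the calculated value.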